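The structures as drawn, `C[C:3](=[S:7])[O:2][c:5]1cccc(-c2ccc(Cl)cc2)c1>>C[C:3]([S:7][c:5]1cccc(-c2ccc(Cl)cc2)c1)=[O:2]`, put a methyl group, a double-bonded S7 and a single-bonded O2 on C3. O2 also holds the aromatic carbon C5, and the position meta to C5 on that ring carries a para-chlorophenyl group. On the left, S7 and C5 share no bond: O2 and C3 stand between them, a path of three bonds.

What has to change? Comparing the two sides settles this. C5-S7 forms and C5-O2 breaks. O2-C3 rises to a double bond, and C3-S7 drops to a single bond. The step drawn here, read from left to right, is a 1,3 shift of an aryl group from oxygen to sulfur in O-aryl thiono compounds.

How long are the two bonds to C5 at the saddle point? The endpoints give the scale. The reactant has a C5-O2 distance of 1.39 Å at the reactant end of the path, and the product has a C5-S7 distance of 1.78 Å at the product end of the path. Between these ends, the optimised saddle point has lengths of 2.30 Å for C5-S7 and 1.87 Å for C5-O2 at the transition state.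

How far has each of these bonds travelled? By bond order is meant the Wiberg bond order in the IAO basis, by charge the IAO charge, at B3LYP-D3(BJ)/def2-SVP. In these terms, C5-S7 has covered 52% of the way to its product bond order at the transition state, and C5-O2 has covered 55% of the way to its product bond order. At the transition state, C5-O2 and C5-S7 are about equally far along. On the average of the pair, the two forming and breaking bonds have made 54% of their change in bond order on average at the transition state.

Where on the path does this structure lie, and does anything stand between the two ends? This is a central transition state, and the path has a single stage.

What has become of the two bonds at C3? The saddle point carries O2-C3 with a bond order of 1.49 at the transition state and C3-S7 with a bond order of 1.37.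

How does charge shift on the three atoms around the moving aryl group? For the departing oxygen, the calculation has -0.28 e on O2 at the reactant end of the path against -0.35 e on O2 at the transition state. The incoming sulfur shows -0.14 e on S7 at the reactant end of the path against -0.05 e on S7 at the transition state. The aryl carbon itself carries 0.20 e on C5 at the reactant end of the path against 0.16 e on C5 at the transition state.

That leaves the energy of the step. The setting, unless another is named: free energy (low modes after Grimme, 1 M), M06-2X/def2-TZVP//B3LYP-D3(BJ)/def2-SVP, the gas phase, with a barrier measured from the minimum at the reactant end of the path.

How high is the climb to this saddle point? The calculation arrives at a barrier that comes to 44.7 kcal/mol above the minimum at the reactant end of the path, in free energy (low modes after Grimme, 1 M) at M06-2X/def2-TZVP//B3LYP-D3(BJ)/def2-SVP in the gas phase.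

And where does the step end, once the aryl group sits on sulfur? The two ends of the path are separated by a reaction energy that comes to -11.3 kcal/mol between the minima at the two ends of the path, in free energy (low modes after Grimme, 1 M) at M06-2X/def2-TZVP//B3LYP-D3(BJ)/def2-SVP in the gas phase.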